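Groups at the reacting atoms, as drawn in `C[C@@H:8]1[O:5][C:3](=O)[CH2:9][CH:7]=[C:6]1c1ccc(Cl)cc1>>C/[CH:8]=[C:6](\c1ccc(Cl)cc1)[CH:7]=[CH2:9].O=[C:3]=[O:5]`: C8 bears a methyl group and a hydrogen, C6 bears a para-chlorophenyl group, C7 bears one hydrogen, C9 is a methylene between C7 and C3, and C3 carries the carbonyl oxygen. As drawn, from left to right, this step is a retro-hetero-Diels-Alder loss of carbon dioxide from a 3,6-dihydro-2-pyranone to a diene.

Now the reactant, slowly, since the labels are easy to mix up. It is a cyclic ester with a six-membered ring. Going round the ring: C8, O5, C3, C9, C7, C6, and back to C8. The one ring double bond is C7-C6, and C8 is the one stereocentre, sitting between the ring oxygen O5 and the alkene carbon C6. The aryl group is on that same alkene carbon, right next to C8.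

Two bonds break, both of them ring bonds on either side of the ester unit: C9-C3 breaks on the carbonyl side, and C8-O5 breaks on the oxygen side. The ring is cut in two places, so two molecules come out of it. One holds C3, O5 and the carbonyl oxygen: O5-C3 rises to a double bond, and that fragment is carbon dioxide. The other holds the chain C8, C6, C7, C9. Here C9-C7 rises to a double bond, C6-C8 rises to a double bond, and C7-C6 drops to a single bond. No hydrogen changes place. C9 is now a methylene end, and C8 has lost its oxygen and is no longer a stereocentre. The new C6-C8 double bond is drawn with the methyl group and the aryl group on the same side.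

The geometries come from B3LYP-D3(BJ)/def2-SVP; the barriers, electronic energies in the gas phase, count from the reactant at its lowest located minimum. From B3LYP/def2-SVP to B3LYP-D3(BJ)/def2-SVP this step's barrier goes from 37.9 kcal/mol to 37.2 kcal/mol: by -0.7 kcal/mol. Eight of ten of the 476 steps of its class computed alike show a move between -1.7 kcal/mol and -0.1 kcal/mol, with a median of -1.0 kcal/mol: this step lies inside that span. Add the class's median to a barrier at B3LYP/def2-SVP: in eight of ten or more of these steps the sum lay within 0.9 kcal/mol of the barrier at B3LYP-D3(BJ)/def2-SVP; on a next step of the class allow for as much. Tried on this step: 36.9 kcal/mol expected, 37.2 kcal/mol found at B3LYP-D3(BJ)/def2-SVP: off by 0.3 kcal/mol, inside the allowance.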